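The forecaster could see the drawing and the bonds that change, and nothing else. It could see no energy, no length, no bond order and no charge from the calculation. The drawing is this: `COC(=O)[N:1]=[N+:7]=[N-:9].Fc1ccc([C:6]#[CH:5])cc1>>COC(=O)[n:1]1[n:7][n:9][c:6](-c2ccc(F)cc2)[cH:5]1`. As drawn, from left to right, this step is a 1,3-dipolar cycloaddition of an azide to an alkyne. Partner A is `COC(=O)[N:1]=[N+:7]=[N-:9]`, which bears N1, N7 and N9, and partner B is `[CH:5]#[C:6]c1ccc(F)cc1`, which bears C5 and C6.

Reading the drawing is simple enough. The azide chain runs N1, N7, N9, and N1 carries the methyl ester group. N7 has the formal plus charge and N9 the formal minus charge. On the other side, C5 is the end of the alkyne and carries the hydrogen, while C6 carries the fluorophenyl ring. Two bonds form, N1-C5 and N9-C6, and neither partner loses an atom. The product as drawn has a ring of five atoms, three nitrogens and two carbons, with the ester group on one nitrogen and the fluorophenyl ring on a carbon.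

From there the forecaster went to the barrier. The forecaster reasoned that the ester group on N1 would pull electron density out of the azide and lower its empty orbital. The forecaster thought that such an azide would pair well with an alkyne that gives electrons through its ring. It reasoned that the straight azide would still have to bend and that the alkyne would have to give up its straight line. That bending should keep a real price on the climb, even with a good pairing. The forecaster judged the barrier from the balance of these two points.

Next came the two new bonds. The forecaster reasoned that C5 would carry the larger share of the alkyne's filled orbital, and it mistook N1 for the more electrophilic end of the azide, which is in fact the terminal nitrogen, N9. It expected N1-C5 to be the shorter of the two forming bonds at the transition state and N9-C6 to be the longer one. The forecaster pictured both new bonds as partly made at the top of the climb, and it concluded that the transition state should sit centrally along the path.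

Now to the calculation, starting with the geometry. The path has a single stage. The optimised structure has an N1-C5 distance of 2.17 Å at the transition state. The forecast of 2.18 Å for N1-C5 turned out 0.01 Å too long, which counts as a hit. The other forming bond shows an N9-C6 distance of 2.23 Å. The forecast of 2.30 Å for N9-C6 turned out 0.07 Å too long, which counts as a hit. For scale, the ring has an N1-C5 distance of 1.37 Å at the product end of the path and an N9-C6 distance of 1.38 Å.

Distances only go so far, and a chemist wants to know how much bond is there. The charges are IAO charges and the bond orders are of Wiberg's kind, in the IAO basis, at B3LYP-D3(BJ)/def2-SVP. The forming bonds carry N1-C5 with a bond order of 0.27 at the transition state and N9-C6 with a bond order of 0.28. The drawn multiple bonds of the two partners stand at N7-N9 with a bond order of 2.18 and C5-C6 with a bond order of 2.48. At the transition state, N1-C5 and N9-C6 are about equally far along. The two forming bonds have made 22% of their change in bond order on average at the transition state, with a synchronicity of 1.00 at the transition state. The blind forecast that the transition state would be central does not hold: the transition state is early.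

The electrons come next. As for the orbitals of the free partners, the gap from the HOMO of partner B to the LUMO of partner A at B3LYP-D3(BJ)/def2-SVP, 5.1 eV, is smaller than the gap from the HOMO of partner A to the LUMO of partner B at B3LYP-D3(BJ)/def2-SVP, 7.0 eV. Charge moves between the partners as well: partner A has taken up 0.05 e of charge at the transition state, and partner B has given up 0.05 e of charge at the transition state.

That leaves the energy, which is what decides whether a flask needs warming. What follows is electronic energy at ωB97M-V/def2-TZVP on geometries from B3LYP-D3(BJ)/def2-SVP in the gas phase, with each barrier counted from the separated molecules, wherever nothing else is named. For the whole step the calculation gives a -67.6 kcal/mol reaction energy between the separate, relaxed molecules of the two sides, in electronic energy at ωB97M-V/def2-TZVP//B3LYP-D3(BJ)/def2-SVP in the gas phase. The climb can be taken apart into the two partners and their contact: the 19.5 kcal/mol of electronic energy to distort partner A, the 8.7 kcal/mol of electronic energy to distort partner B and the electronic interaction energy of -13.2 kcal/mol between them add up to the barrier of 15.0 kcal/mol in electronic energy above the separated molecules at B3LYP-D3(BJ)/def2-SVP in the gas phase. The climb itself comes out as a 21.8 kcal/mol barrier above the separated molecules, in electronic energy at ωB97M-V/def2-TZVP//B3LYP-D3(BJ)/def2-SVP in the gas phase. The blind forecast of 18.0 kcal/mol for the barrier in electronic energy above the separated molecules at ωB97M-V/def2-TZVP//B3LYP-D3(BJ)/def2-SVP in the gas phase turned out 3.8 kcal/mol too low.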